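`COc1ccc([N:4]2[CH2:6][C:2]2(C#N)C#N)cc1>>COc1ccc([N+:4](=[CH2:6])[C-:2](C#N)C#N)cc1`

`N#C[C:2]1(C#N)[CH2:6][N:4]1c1c(F)c(F)c(F)c(F)c1F>>N#C[C-:2](C#N)[N+:4](c1c(F)c(F)c(F)c(F)c1F)=[CH2:6]`

The two reactions drawn here belong to one class: read from left to right, each is a ring opening of an aziridine to an azomethine ylide.

One change separates the two structures: the aryl group on N4 is 4-methoxyphenyl in the 4-methoxyphenyl member and pentafluorophenyl in the pentafluorophenyl member. Everything else in the two drawings is shared. Each reactant is a three-membered ring, an aziridine. Its ring atoms are N4, C2 and C6. C2 carries two cyano groups, C6 is a methylene carbon, and N4 has three bonds: to C2, to C6 and to the aryl ring.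

For both members, C2-C6 breaks and the ring opens. N4-C6 rises to a double bond. N4 stays bonded to C2, and no new bond forms as drawn.

The changed group sits directly on N4, a reacting atom, which is bonded to both ends of the bond that breaks. The bond from N4 to the aryl ring is drawn single on both sides. In the 4-methoxyphenyl member, the methoxy group stands on the ring carbon para to N4. In the pentafluorophenyl member, fluorine stands on all five ring carbons apart from the one bonded to N4.

Each product is an open-chain azomethine ylide. C6 is a terminal methylene double-bonded to N4, N4 bears a formal positive charge and the aryl group, and C2 bears a formal negative charge and both cyano groups.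

Either member's barrier starts from the reactant at its lowest located minimum; the geometries come from the gas phase for both media; a gap is called only where it is larger than 1.0 kcal/mol; all barriers here are electronic energies from one level, B3LYP-D3(BJ)/def2-SVP. For the 4-methoxyphenyl member the barrier in the gas phase is 23.8 kcal/mol, for the pentafluorophenyl member it is 29.2 kcal/mol: the two lie 5.4 kcal/mol apart, and the 4-methoxyphenyl member has the lower barrier. The barriers in a conductor-like polarizable continuum model of toluene are 22.9 kcal/mol for the 4-methoxyphenyl member and 27.7 kcal/mol for the pentafluorophenyl member: the two lie 4.8 kcal/mol apart, and the 4-methoxyphenyl member has the lower barrier. From the gas phase to the conductor-like model of toluene the 4-methoxyphenyl member's barrier moves by -0.9 kcal/mol and the pentafluorophenyl member's by -1.5 kcal/mol; taken as the pentafluorophenyl member's barrier less the 4-methoxyphenyl member's, the gap is +5.4 kcal/mol in the gas phase and +4.8 kcal/mol in the conductor-like model of toluene, a move of 0.6 kcal/mol. Among 90 counted pairs that 50 reactions of the class form, barriers move by 0.9 kcal/mol in the median, gaps by 0.1 kcal/mol, each taken without its sign; in eight of ten pairs the gap moves by 0.1 kcal/mol at most; among the 16 pairs with a called gap in the gas phase the order is the same in the conductor-like model of toluene for 15, the other way round for none and too close to call for 1; this pair is among those counted. If a further pair of this class is in question, the gap in the gas phase stands for the gap in the conductor-like model of toluene, give or take 0.1 kcal/mol in eight cases of ten; against a gap's 0.1 kcal/mol, a barrier's own median move is 0.9 kcal/mol: twice as much or more; the 0.1 kcal/mol comes from the spread of the gaps' moves and says nothing of the error of the continuum model. For this pair the gap's move is 0.6 kcal/mol: beyond the 0.1 kcal/mol that covers eight cases of ten; the order of the two holds, with the 4-methoxyphenyl member the lower in the gas phase as in the conductor-like model of toluene.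

How often such an estimate holds was counted on some computed cases of the class; for further cases it may hold less often.

With the geometries unchanged, a better level, ωB97M-V/def2-TZVP, gives gas-phase barriers of 31.7 kcal/mol for the 4-methoxyphenyl member and 38.5 kcal/mol for the pentafluorophenyl member.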